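`O[CH:4]=[O:7].C/[N:2]=[N:9]/N`

Look at the ring of four reacting atoms at the saddle point: N2, N9, C4 and O7. You have two molecules, `O[CH:4]=[O:7]` and `C/[N:2]=[N:9]/N`, and they join to give `C[N:2]1[O:7][CH:4](O)[N:9]1N`. What does each partner bring? The acid brings its carbonyl group, C4 and O7. The other partner brings its nitrogen-nitrogen double bond, N2 with the methyl group and N9 with the amino group.

Read the bonds off the drawings. N9-C4 forms and N2-O7 forms. C4-O7 drops to a single bond, and N9-N2 drops to a single bond as well. The hydroxyl group stays on C4 throughout.

Where do the structures come from? The saddle point and the minima on both sides of it were optimised at B3LYP-D3(BJ)/def2-SVP, and each further level is a single point on those structures. Two questions are open. How high is the barrier at the level of the geometries? And what do the other levels give for the same step?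

One convention before any energy: unless something else is named, an energy here is an electronic energy at B3LYP-D3(BJ)/def2-SVP in the gas phase, and a barrier is counted from the separated molecules.

For this ring closure the calculation finds a barrier of 80.8 kcal/mol in electronic energy above the separated molecules at B3LYP-D3(BJ)/def2-SVP in the gas phase. You now take the same method without its added term, and the step has a barrier of 85.3 kcal/mol in electronic energy above the separated molecules at B3LYP/def2-SVP//B3LYP-D3(BJ)/def2-SVP in the gas phase. The third level assigns the step a barrier of 84.0 kcal/mol in electronic energy above the separated molecules at ωB97M-V/def2-TZVP//B3LYP-D3(BJ)/def2-SVP in the gas phase.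

How do these stand against the level of the geometries? Taking the levels in the same order, going from B3LYP-D3(BJ)/def2-SVP to B3LYP/def2-SVP//B3LYP-D3(BJ)/def2-SVP, in electronic energy in the gas phase, raises the barrier, counted from the separated molecules, by 4.5 kcal/mol. For the third level, going from B3LYP-D3(BJ)/def2-SVP to ωB97M-V/def2-TZVP//B3LYP-D3(BJ)/def2-SVP, in electronic energy in the gas phase, raises the barrier, counted from the separated molecules, by 3.2 kcal/mol.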